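The forecaster thought of the carbonyl carbon before anything else. Here is the step as drawn: `CC(C)C[C:9]1=[CH:6][C@@H:4](C)[C:5](=[O:8])[CH2:7]1>>CC(C)C[C:9](/[CH:6]=[CH:4]/C)=[CH2:7].[C-:5]#[O+:8]`. As drawn, from left to right, this step is a cheletropic loss of carbon monoxide from a cyclic ketone to a diene. What can be read off the drawing? C5 sits in a five-membered ring, where it is bonded to C4 and C7, and it carries O8. C4 bears a methyl group, C9 bears the isobutyl group, and the ring's double bond joins C9 to C6. Across the arrow, C4-C5 and C7-C5 break, C4-C6 rises to a double bond, C9-C7 rises to a double bond, C5-O8 rises to a triple bond, and C6-C9 drops to a single bond.

What would such a change cost, seen from the structures alone? The forecaster reasoned that two carbon-carbon single bonds would have to be paid for in one motion. It judged that the conjugation of the new diene and the stability of carbon monoxide would repay this only in part. The forecaster expected the barrier to carry the unpaid remainder.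

What, then, would the transition state look like? The forecaster expected the step to be uphill in electronic energy. It reasoned that both bonds would have to stretch substantially before the conjugation could set in, and it concluded that the transition state would be late.

Which of the two bonds would stretch the more? The forecaster reasoned that the methyl group on C4 would stabilise partial radical or cationic character there, and it expected C4-C5 to be the longer bond at the transition state.

Each of these claims needs a number, and energies need terms. The level is ωB97M-V/def2-TZVP//B3LYP-D3(BJ)/def2-SVP in the gas phase and the energies are given in electronic energy, unless something else is named; a barrier is counted from the minimum at the reactant end of the path. What does the step cost from end to end? The step carries a 25.7 kcal/mol reaction energy in electronic energy between the minima at the two ends of the path at ωB97M-V/def2-TZVP//B3LYP-D3(BJ)/def2-SVP in the gas phase. And how high is the climb on the way there? Keeping the structures of the saddle point and of the minima on both sides as B3LYP-D3(BJ)/def2-SVP gave them, the barrier in electronic energy above the minimum at the reactant end of the path in the gas phase is 52.5 kcal/mol at B3LYP-D3(BJ)/def2-SVP, 50.4 kcal/mol at B3LYP-D3(BJ)/6-31G(d), 53.0 kcal/mol at M06-2X/6-311+G(d,p), 57.2 kcal/mol at ωB97X-D/def2-TZVP and 55.2 kcal/mol at ωB97M-V/def2-TZVP. The blind forecast of 47.0 kcal/mol for the barrier in electronic energy above the minimum at the reactant end of the path at ωB97M-V/def2-TZVP//B3LYP-D3(BJ)/def2-SVP in the gas phase was 8.2 kcal/mol too low.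

Does the path pause anywhere on that climb? The path has a single stage.

Now the geometry, which needs a starting point for comparison. The starting ring has C4-C5 measuring 1.54 Å at the reactant end of the path and C7-C5 measuring 1.53 Å. The optimised saddle point has C4-C5 measuring 2.15 Å at the transition state. The forecast of 2.25 Å for C4-C5 was 0.10 Å too long, which counts as a hit. The other breaking bond comes out with C7-C5 measuring 2.09 Å. The forecast of 2.08 Å for C7-C5 was 0.01 Å too short, which counts as a hit. Set side by side, C7-C5 at the transition state, 2.09 Å, is shorter than C4-C5, 2.15 Å.

A distance alone cannot settle the remaining question, and a second measure has to come in. Bond orders are Wiberg bond orders in the IAO basis and charges are IAO charges, at B3LYP-D3(BJ)/def2-SVP. The two bonds on their way out carry a bond order of 0.38 for C4-C5 at the transition state and a bond order of 0.42 for C7-C5. The chain that remains has a bond order of 1.40 for C4-C6, a bond order of 1.40 for C6-C9 and a bond order of 1.38 for C9-C7. The carbonyl unit shows a bond order of 2.24 for C5-O8.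

How much of the journey do those values represent? C4-C5 has covered 60% of the way to its product bond order, and C7-C5 has covered 56% of the way to its product bond order. C4-C5 and C7-C5 are about equally far along at the transition state. On average the two breaking bonds stand at 58% of their change in bond order at the transition state. Where does that leave the saddle point along the path? The blind forecast that the transition state would be late does not hold: this is a central transition state.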